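`C=[C:5]([O:2]C)[CH3:6].CC[C:7](O)=[O:8]`

Six atoms make up the ring in which everything happens: C7, O2, C5, C6, H6 and O8. The enol ether `C=[C:5]([O:2]C)[CH3:6]` supplies O2, C5, C6 and H6. The acid `CC[C:7](O)=[O:8]` supplies the carbonyl pair C7 and O8. The products are the allene `C=[C:5]=[CH2:6]` and `CC[C:7](O)([OH:8])[O:2]C`, in which C7 carries the methoxy group and two hydroxy groups.

Going round the ring, the drawn structures fix what has to change. C7-O2 forms, and O8-H6 forms. C6-H6 breaks, and C5-O2 breaks. C7-O8 drops to a single bond, and C6-C5 rises to a double bond. The methoxy group moves from one molecule to the other, and the hydrogen travels the other way round the ring to the carbonyl oxygen.

Three things are open. Where do the four bonds stand at points along the path? Where on the path is the top, and how high is it? Do the two bonds to H6 change as a pair or one by one?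

Two conventions come before any value. For the bonds, the charges are IAO charges and the bond orders are of Wiberg's kind, in the IAO basis. For the heights, energies are given in electronic energy at B3LYP-D3(BJ)/def2-SVP in the gas phase, unless something else is named, and a barrier is counted from the complex of the two partners.

The place to start looking is near the reactant end, at the distance between the methoxy oxygen and the carbonyl carbon and at the position of H6 between its two neighbours. In the calculation, 24% into the stretch of the path in which the bonds change, the electronic energy at B3LYP-D3(BJ)/def2-SVP in the gas phase stands at 30.8 kcal/mol above the complex of the two partners; C7-O2 is 1.92 Å long (bond order 0.21), O8-H6 is 1.77 Å long (0.06), C6-H6 is 1.09 Å long (0.87), C5-O2 is 1.44 Å long (0.92).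

Where is the top of the path? According to the computed profile, the transition state lies at 60% of the stretch of the path in which the bonds change. By the extent of bond change, judged by how far the bond changes have come, the transition state is late.

How high is that top? The path itself has a barrier in electronic energy above the complex of the two partners at B3LYP-D3(BJ)/def2-SVP in the gas phase that comes to 73.6 kcal/mol. A single-point energy on the same geometries yields a barrier in electronic energy above the complex of the two partners at ωB97M-V/def2-TZVP//B3LYP-D3(BJ)/def2-SVP in the gas phase that comes to 75.4 kcal/mol.

Beyond the top, the things to check are on which side of the ring H6 now sits and what remains of the link between O2 and the carbon that becomes the centre of the allene. On the product side, 75% into the stretch of the path in which the bonds change, the electronic energy at B3LYP-D3(BJ)/def2-SVP in the gas phase stands at 69.1 kcal/mol above the complex of the two partners; C7-O2 is 1.52 Å long (bond order 0.77), O8-H6 is 0.99 Å long (0.72), C6-H6 is 1.81 Å long (0.12), C5-O2 is 1.88 Å long (0.31).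

One question remains, the one about the hydrogen. H6 is held by C6 in the enol ether and by O8 in the product, and each of its two bonds has its own course along the path. Is the hydrogen let go by carbon and taken up by oxygen as one event, or as two separate ones? The bond orders settle it: along the path C6-H6 and O8-H6 change together.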